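I read the groups on the reacting atoms straight off the drawing: `C/[CH:8]=[CH:4]/[CH:5]=[CH2:6].N#Cc1cccc([CH:3]=[O:7])c1>>C[C@@H:8]1[CH:4]=[CH:5][CH2:6][O:7][C@@H:3]1c1cccc(C#N)c1`. A methyl group sits on C8, at one end of the diene. C6, the other end, is a bare methylene. C3 is the aldehyde carbon, and it carries a benzene ring with a cyano group. O7 is the carbonyl oxygen.

As drawn, from left to right, this step is a hetero-Diels-Alder reaction of a diene with a heterodienophile.

Now I commit to the bonds. C8-C3 forms. C6-O7 forms. C3-O7 drops to a single bond. C8-C4 drops to a single bond. C5-C6 drops to a single bond. C4-C5 rises to a double bond. That closes a ring of six atoms in the product: C3, C8, C4, C5, C6 and O7.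

The forecaster expected a barrier higher than for a comparable all-carbon case because no acid would activate the aldehyde. The forecaster expected a downhill step that would release less than a carbon-only case. It reasoned that the carbonyl pi bond was strong and that the carbon-oxygen single bond gained was relatively weak.

What I want next is a height, so I fix the terms. Unless something else is named, an energy here is an electronic energy at ωB97M-V/def2-TZVP on geometries from B3LYP-D3(BJ)/def2-SVP in the gas phase and a barrier is counted from the separated molecules. For the bare electronic energy the calculation gives a barrier of 24.1 kcal/mol above the separated molecules, in electronic energy at ωB97M-V/def2-TZVP//B3LYP-D3(BJ)/def2-SVP in the gas phase. On the height of the climb, the blind forecast of 27.0 kcal/mol for the barrier in electronic energy above the separated molecules at ωB97M-V/def2-TZVP//B3LYP-D3(BJ)/def2-SVP in the gas phase lies 2.9 kcal/mol over the calculated value.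

I add zero-point energy and have a barrier of 26.2 kcal/mol above the separated molecules, in electronic energy with zero-point energy at ωB97M-V/def2-TZVP//B3LYP-D3(BJ)/def2-SVP in the gas phase. Enthalpy comes next, with a barrier of 25.2 kcal/mol above the separated molecules, in enthalpy at ωB97M-V/def2-TZVP//B3LYP-D3(BJ)/def2-SVP in the gas phase.

Next comes the quantity that a rate constant depends on, the height of the saddle point with heat and disorder counted in. The harmonic treatment brings a barrier of 39.8 kcal/mol above the separated molecules, in free energy (harmonic, 1 atm) at ωB97M-V/def2-TZVP//B3LYP-D3(BJ)/def2-SVP in the gas phase. I switch to the low-mode treatment and read a barrier of 40.6 kcal/mol above the separated molecules, in free energy (low modes after Grimme, 1 atm) at ωB97M-V/def2-TZVP//B3LYP-D3(BJ)/def2-SVP in the gas phase. Now the standard state. The harmonic count gives a barrier of 37.9 kcal/mol above the separated molecules, in free energy (harmonic, 1 M) at ωB97M-V/def2-TZVP//B3LYP-D3(BJ)/def2-SVP in the gas phase. The low-mode count gives a barrier of 38.8 kcal/mol above the separated molecules, in free energy (low modes after Grimme, 1 M) at ωB97M-V/def2-TZVP//B3LYP-D3(BJ)/def2-SVP in the gas phase.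

Next I keep the geometries and change the level. On the geometries optimised at B3LYP-D3(BJ)/def2-SVP, the saddle point's and those of the minima on both sides, the barrier in electronic energy above the separated molecules in the gas phase comes to 18.7 kcal/mol at B3LYP-D3(BJ)/def2-SVP, 29.1 kcal/mol at B3LYP/6-31G(d), 16.5 kcal/mol at PBE0-D3(BJ)/def2-SVP, 24.1 kcal/mol at ωB97X-D/6-311+G(d,p) and 24.1 kcal/mol at ωB97M-V/def2-TZVP. Against the level of the geometries, I take the shifts one at a time. From B3LYP-D3(BJ)/def2-SVP to B3LYP/6-31G(d)//B3LYP-D3(BJ)/def2-SVP the barrier, counted from the separated molecules, rises by 10.4 kcal/mol; both barriers are in electronic energy in the gas phase. Next, from B3LYP-D3(BJ)/def2-SVP to PBE0-D3(BJ)/def2-SVP//B3LYP-D3(BJ)/def2-SVP the barrier, counted from the separated molecules, falls by 2.2 kcal/mol; both barriers are in electronic energy in the gas phase. Then, from B3LYP-D3(BJ)/def2-SVP to ωB97X-D/6-311+G(d,p)//B3LYP-D3(BJ)/def2-SVP the barrier, counted from the separated molecules, rises by 5.4 kcal/mol; both barriers are in electronic energy in the gas phase.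

Now I follow the step to its end. The step has a -24.4 kcal/mol reaction energy between the separate, relaxed molecules of the two sides, in electronic energy at ωB97M-V/def2-TZVP//B3LYP-D3(BJ)/def2-SVP in the gas phase. The path shows a -15.8 kcal/mol reaction energy between the minima at the two ends of the path, in electronic energy at ωB97M-V/def2-TZVP//B3LYP-D3(BJ)/def2-SVP in the gas phase. The geometry level adds a -12.1 kcal/mol reaction energy between the minima at the two ends of the path, in electronic energy at B3LYP-D3(BJ)/def2-SVP in the gas phase. The blind forecast of -14.0 kcal/mol for the reaction energy in electronic energy between the separate, relaxed molecules of the two sides at ωB97M-V/def2-TZVP//B3LYP-D3(BJ)/def2-SVP in the gas phase lies 10.4 kcal/mol over the calculated value.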